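What sits on and next to the reacting atoms can be read from the reaction as drawn: `O=[c:8]1[o:1][c:6](-c2cccc(C(F)(F)F)c2)[n:4][s:2]1>>O=[C:8]=[O:1].FC(F)(F)c1cccc([C:6]#[N+:4][S-:2])c1`. The step drawn here, read from left to right, is a loss of carbon dioxide from a 1,3,4-oxathiazol-2-one to a nitrile sulfide.

The reactant is a five-membered ring of C8, O1, C6, N4 and S2, closed by the bond from S2 to C8. C8 is the carbonyl carbon of the ring: it bears an exocyclic oxygen, which carries no label, and its ring neighbours are O1 and S2. C6 is the one ring atom with a substituent, a phenyl ring that carries a trifluoromethyl group at the meta position, and its ring neighbours are O1 and N4. N4 and S2 bear no substituent and are bonded directly to each other. The two ring carbons are thus bridged on one side by O1 alone and on the other by the nitrogen and sulfur pair.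

Two bonds break: C6-O1, which joins O1 to the substituted carbon, and S2-C8, which joins the sulfur to the carbonyl carbon. Both are ring bonds, and no new bond forms between atoms that were apart in the reactant. The ring opens into two fragments, and the one reactant gives two products. In one product, carbon dioxide, C8-O1 rises to a double bond, and C8 bears two double bonds to oxygen. In the other, an open chain, C6 bears the substituted phenyl ring and C6-N4 is drawn as a triple bond. N4 bears a formal positive charge, and S2 is the terminal atom with a formal negative charge.

Both barriers count from the reactant at its lowest located minimum, at B3LYP-D3(BJ)/def2-SVP, with geometries and harmonic frequencies of that level, as an ideal gas at 298.15 K and 1 atm; in this class one molecule passes through the saddle point. Added here are the changes in zero-point energy and thermal enthalpy and the entropy term, which is minus the temperature times the change in entropy. This reaction's barrier: 34.8 kcal/mol in electronic energy, 31.5 kcal/mol in free energy; the correction is -3.3 kcal/mol. One molecule keeps its translation and nearly all its rotation: the entropy term alone comes to -1.7 kcal/mol. Over 197 counted reactions of the class: a median of -3.4 kcal/mol, -4.0 kcal/mol to -2.9 kcal/mol for four in five; here it lies inside that range. For a further reaction of the class: its electronic barrier less 3.4 kcal/mol, margin 0.6 kcal/mol: enough in at least four of five counted reactions. What the median correction gives here, 31.4 kcal/mol, misses the computed 31.5 kcal/mol by 0.1 kcal/mol: inside the margin. B3LYP-D3(BJ)/def2-SVP puts this step's electronic barrier too low: on the same geometries ωB97M-V/def2-TZVP gives 42.9 kcal/mol.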